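In `C[C:3]#[N+:4][N-:5]/[CH:10]=[C:7](/Oc1ccccc1)[CH3:8]>>C/[CH:3]=[N:4]/[N:5]=[CH:10]\[C:7](Oc1ccccc1)=[CH2:8]` one bond has to be made, H8-C3, and one has to be broken, H8-C8. Stripped of the labels, the starting material is `CC#[N+][N-]/C=C(\C)Oc1ccccc1` and the compound on the right is `C=C(/C=N\N=C\C)Oc1ccccc1`. As drawn, from left to right, this step is a [1,6] shift of hydrogen from a methyl group, cis to the dipole on the far carbon of the vinyl group, to the nitrile carbon of an N-vinyl nitrile imine, giving an azine. This shift is one of two rival steps of this nitrile imine, and this calculation does not show it to beat the other, ring closure to a 4H-pyrazole.

Read the drawing atom by atom. C3 is the nitrile carbon: it carries a methyl group and a triple bond to N4. N4 carries the formal positive charge and is bonded to N5, which carries the formal negative charge. N5 is bonded to C10, a vinyl carbon with one hydrogen, and C10 is double-bonded to C7. C7 carries a phenoxy group and the methyl carbon C8, and C8 is where H8 sits at the start.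

On the right-hand side the former H8 sits on C3, and the bonding along the chain has shifted. C8-C7 rises to a double bond, C7-C10 drops to a single bond, C10-N5 rises to a double bond, and N4-C3 goes from a triple bond as drawn to a double bond. The phenoxy group stays on C7 and the methyl group stays on C3. So the drawing gives a chain of six atoms, C8, C7, C10, N5, N4 and C3, with H8 travelling from one end to the other.

What a working chemist wants from this is plain: the height of the climb, and the state of the two bonds to the moving hydrogen at the top. What follows is electronic energy at B3LYP-D3(BJ)/def2-SVP in the gas phase, with each barrier counted from the minimum at the reactant end of the path, wherever nothing else is named. The bond orders are of Wiberg's kind, in the IAO basis and the charges are IAO charges. Along the path the bonds change in one stage.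

Take H8 and its two carbons, C8 and C3. In the calculation, once 5% of the stretch of the path in which the bonds change lies behind, the electronic energy at B3LYP-D3(BJ)/def2-SVP in the gas phase has come to 9.7 kcal/mol above the minimum at the reactant end of the path; H8-C3 measures 2.00 Å (bond order 0.06), H8-C8 measures 1.11 Å (0.89).

How high is the barrier? The calculation gives a 19.8 kcal/mol barrier at B3LYP-D3(BJ)/def2-SVP in the gas phase, in electronic energy, above the minimum at the reactant end of the path. Beside that stands a 22.0 kcal/mol barrier at ωB97M-V/def2-TZVP//B3LYP-D3(BJ)/def2-SVP in the gas phase, in electronic energy, above the minimum at the reactant end of the path.

Where does the transition state lie? The transition state lies at 54% of the stretch of the path in which the bonds change. And how far have the bonds that form and break come there? Early or late is judged here by the bond orders: on average the two forming and breaking bonds have come 46% of their way at the transition state (early under 40%, late over 60%), which makes it central; the place on the way, in per cent of the stretch, is a second measure.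

Look again at H8, C8 and C3. On the computed path, once 54% of the stretch of the path in which the bonds change lies behind, the electronic energy at B3LYP-D3(BJ)/def2-SVP in the gas phase has come to 19.8 kcal/mol above the minimum at the reactant end of the path; H8-C3 measures 1.40 Å (bond order 0.42), H8-C8 measures 1.34 Å (0.51).

At 54% of that stretch the path is not yet at its end: the energy there lies 42.0 kcal/mol above the minimum at the product end of the path. The calculation gives a reaction energy of -22.2 kcal/mol at B3LYP-D3(BJ)/def2-SVP in the gas phase, in electronic energy, between the minima at the two ends of the path.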